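`CCC[N+:4](=[CH2:1])[B-:9](F)(F)[CH2:2]/[CH:5]=[CH:8]/C>>CCC[N:4]([CH2:1][C@@H:8](C)[CH:5]=[CH2:2])[B:9](F)F`

`C/[CH:8]=[CH:5]/[CH2:2][B-:9](F)(F)[N+:4](C1CC1)=[CH2:1]>>C[C@H:8]([CH2:1][N:4](C1CC1)[B:9](F)F)[CH:5]=[CH2:2]`

Read from left to right, both reactions drawn here are of one class: each is a transfer of the allyl group from boron to the imine carbon within the adduct of an allylborane with an imine, over a ring of six, giving an aminoborane.

Both reactions share one skeleton and the same bond changes. In the propyl member and in the cyclopropyl member, N4 is the imine nitrogen, double-bonded to the methylene carbon C1 and carrying a formal positive charge. N4 is also bonded to B9, a boron with a formal negative charge that holds two fluorines and the allyl chain. That chain runs from the methylene carbon C2 on boron through the alkene carbons C5 and C8, and C8 carries a methyl group. In both members, C8-C1 forms and C2-B9 breaks. The alkene shifts along the chain: C8-C5 drops to a single bond and C5-C2 rises to a double bond. N4-C1 also drops to a single bond. The one change between the members is the group on N4: a straight propyl chain in the propyl member, a ring of three carbons in the cyclopropyl member. N4 keeps the same neighbours throughout, and it sits directly next to C1, which gains a bond, and B9, which loses one. Each product is a neutral aminoborane: N4 holds the boron with its two fluorines, C1 links N4 to C8, and C8 carries the methyl group and a terminal vinyl group made of C5 and C2.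

Both kinds of energy rest on the geometries computed at B3LYP-D3(BJ)/def2-SVP, and the harmonic frequencies are computed there too; the barriers are given at B3LYP-D3(BJ)/def2-SVP, in the gas phase, all of them; a gap is called only where it is larger than 1.0 kcal/mol; the zero of both barriers is the reactant at its lowest located minimum; the free energies are for 298.15 K, each molecule taken as an ideal gas at 1 atm.

In electronic energy one finds a barrier of 11.6 kcal/mol for the propyl member and of 11.8 kcal/mol for the cyclopropyl member; with 0.2 kcal/mol between the two, the barriers are too close to call.

The propyl member's barrier stands at 13.3 kcal/mol and the cyclopropyl member's at 15.5 kcal/mol in free energy; between the two lies a gap of 2.2 kcal/mol, the propyl member being the lower.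

Going from electronic energy to free energy, the barrier of the propyl member moves by +1.7 kcal/mol, that of the cyclopropyl member by +3.7 kcal/mol; the cyclopropyl member's barrier less the propyl member's makes a gap of +0.2 kcal/mol before the change and of +2.2 kcal/mol after, a move of 2.0 kcal/mol.

Among 213 counted pairs that 158 reactions of the class form, the median size of a barrier's move is 1.6 kcal/mol, that of a gap's move 0.3 kcal/mol; 0.7 kcal/mol or less is the move of eight gaps in ten; of the 136 pairs with a called gap in electronic energy the order is the same in free energy for 123, the other way round for none and too close to call for 13; this pair is among those counted.

If a further pair of this class is in question, the gap in free energy is usually found within 0.7 kcal/mol of the gap in electronic energy; the barriers themselves move at least twice as far: 1.6 kcal/mol in the median against 0.3 kcal/mol; what is counted is what the change of the kind of energy does to a pair's gap, not the error of the harmonic treatment.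

For this pair the gap's move is 2.0 kcal/mol: beyond the 0.7 kcal/mol that covers eight cases of ten; and an order that cannot be called in electronic energy is called in free energy: the lower barrier is the propyl member's.

How often such an estimate holds was counted on some computed cases of the class; for further cases it may hold less often.

The members are compared by their boat transition states, and the chair ones are left out.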